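The forecaster had the drawn structures, the list of bonds that change, and the name of the method. It had no energy, no distance and no geometry from the calculation. The starting material is `C[C:2](=[N:7]/N)/[C:5](C)=[CH:4]/N`, an open chain of four reacting atoms: N7, C2, C5 and C4. N7 carries an amino group, C4 carries another, and C2 and C5 each carry a methyl group. The product is `C[C:2]1=[C:5](C)[C@@H:4](N)[N:7]1N`, a four-membered ring. To get there, C4-N7 forms. C2-N7 drops to a single bond. C5-C4 drops to a single bond. C2-C5 rises to a double bond.

From the structures one would expect a four-electron ring closure, with the two chain ends twisting until they can overlap. The forecaster reasoned that such a closure should be costly, since the small ring would be a poor trade for the lost conjugation of the chain. It thought the amino and methyl groups would change this cost only slightly, and that the barrier should stay high. The forecaster argued that an unfavourable step should put its transition state close to the ring. It expected the new bond to be already rather short there, and the forecaster concluded that the transition state would be late.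

Now to the computed path. On its shape, the path has a single stage, and the reacting atoms form a ring of four at the saddle point. The question a bench chemist asks at once is how much the closure costs. A word on conventions is needed here: what follows is electronic energy at ωB97M-V/def2-TZVP on geometries from B3LYP-D3(BJ)/def2-SVP in the gas phase wherever nothing else is named, with each barrier counted from the minimum at the reactant end of the path. The climb out of the open chain comes out as a barrier in electronic energy above the minimum at the reactant end of the path at ωB97M-V/def2-TZVP//B3LYP-D3(BJ)/def2-SVP in the gas phase that comes to 52.4 kcal/mol. Against that figure, the blind forecast of 40.0 kcal/mol for the barrier in electronic energy above the minimum at the reactant end of the path at ωB97M-V/def2-TZVP//B3LYP-D3(BJ)/def2-SVP in the gas phase lies 12.4 kcal/mol under the calculated value. The ring itself lies at a 17.3 kcal/mol reaction energy in electronic energy between the minima at the two ends of the path at ωB97M-V/def2-TZVP//B3LYP-D3(BJ)/def2-SVP in the gas phase.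

Next comes the gap between the two chain ends. The optimised saddle point has C4-N7 measuring 2.20 Å at the transition state, and the finished ring has C4-N7 measuring 1.55 Å at the product end of the path. The blind forecast of 2.05 Å for C4-N7 at the transition state is 0.15 Å shorter than the calculated value and counts as a hit.

How far along is the bonding at that point? For the bookkeeping, charges are IAO charges and bond orders are Wiberg bond orders in the IAO basis, at B3LYP-D3(BJ)/def2-SVP. The closing contact shows a bond order of 0.44 for C4-N7 at the transition state. Around the rest of the ring the calculation finds a bond order of 1.19 for C5-C4, a bond order of 1.57 for C2-C5 and a bond order of 1.23 for C2-N7. Set against the finished bond, C4-N7 has covered 47% of the way to its product bond order. As to where the saddle point sits on the path, the blind forecast that the transition state would be late does not hold: the transition state is central.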